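`C/[N+:7]([CH2-:6])=[CH:8]/C#N.C[C:2](C=O)=[CH2:1]`

A cyano group sits on C8 and a methyl group on N7 of `C/[N+:7]([CH2-:6])=[CH:8]/C#N`, and a methyl group and an aldehyde group sit on C2 of `C[C:2](C=O)=[CH2:1]`. As drawn, the step reads `C/[N+:7]([CH2-:6])=[CH:8]/C#N.C[C:2](C=O)=[CH2:1]>>C[N:7]1[CH2:6][CH2:1][C@:2](C)(C=O)[C@@H:8]1C#N`. As drawn, from left to right, this step is a 1,3-dipolar cycloaddition of an azomethine ylide to an alkene. The ylide is a chain of three heavy atoms, C6, N7 and C8. N7 bears the formal positive charge and carries the methyl group; C6 is a methylene end with the formal negative charge, and C8 bears one hydrogen beside the cyano group. N7 is doubly bonded to C8, and across that double bond the cyano group is drawn on the same side as C6 and opposite the methyl group on N7. The two ends of the alkene differ. C1 is an unsubstituted methylene end, and C2 carries two substituents, the methyl group and the aldehyde group, whose carbonyl carbon is joined directly to C2. Two bonds form between the molecules: C8-C2 joins the cyano-bearing end of the ylide to the substituted end of the alkene, and C6-C1 joins the two methylene ends. C2-C1 and N7-C8 each drop to a single bond. The transition state of this step is exo, with the aldehyde's carbonyl group s-trans to the reacting C2-C1 double bond. The product is a five-membered ring of N7, C6, C1, C2 and C8 with no formal charges; C2 now bears the methyl group, the aldehyde group, C1 and C8, and C8 bears the cyano group, one hydrogen, N7 and C2, each of the two a stereocentre as drawn. Counted from the complex of the two partners: electronic energies, gas phase, geometries from B3LYP-D3(BJ)/def2-SVP throughout. The barriers here count from the complex to which the two molecules first bind: at B3LYP-D3(BJ)/def2-SVP it lies 10.2 kcal/mol below them, and from them the barrier would read -1.7 kcal/mol, a negative number. Keep basis-set superposition in mind: with a double-zeta basis, partners that sit close use each other's basis functions, so the complex and the saddle point both come out a few kcal/mol too low relative to the separated molecules. +1.2 kcal/mol: by so much this step's barrier moves from B3LYP-D3(BJ)/def2-SVP, 8.5 kcal/mol, to B3LYP-D3(BJ)/def2-TZVP, 9.7 kcal/mol. For that change the class's median is +1.4 kcal/mol over 308 steps computed alike; eight of ten lie between +0.8 kcal/mol and +1.9 kcal/mol; this step lies inside that span. The barrier at B3LYP-D3(BJ)/def2-SVP with the class's median added came within 0.6 kcal/mol of the barrier at B3LYP-D3(BJ)/def2-TZVP in eight of ten or more of these steps: allow for as much on a next step of the class. For this step too the sum came within the allowance: 9.9 kcal/mol, 0.2 kcal/mol from its barrier at B3LYP-D3(BJ)/def2-TZVP; without the median added the miss is 1.2 kcal/mol; this step is one of the 308 steps counted.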